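`c1cncc([C:4](c2cccnc2)=[O+:6][O-:5])c1.C[OH:1]`

Which bonds change when methanol meets this carbonyl oxide of two pyridine rings, and what correction belongs to the step's reaction energy, both here and on a further step?

The reacting carbon C4 carries two pyridine rings, each joined at the carbon next but one to its ring nitrogen, and a double bond to O6, which bears a formal positive charge and leads on to O5, an end oxygen with a formal negative charge, while O1 of the partner carries a methyl group and H1: `c1cncc([C:4](c2cccnc2)=[O+:6][O-:5])c1.C[OH:1]>>C[O:1][C:4](c1cccnc1)(c1cccnc1)[O:6][OH:5]`.

The step drawn here, read from left to right, is an addition of the O-H bond of a single water or alcohol molecule across a carbonyl oxide, computed in the gas phase.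

The left side holds two separate molecules, the carbonyl oxide `[O-:5][O+:6]=[C:4](c1cccnc1)c1cccnc1` and methanol `C[OH:1]`. The right side holds one molecule, `C[O:1][C:4]([O:6][OH:5])(c1cccnc1)c1cccnc1`, a hydroperoxide whose C4 also bears a methoxy group. Two bonds are new on the product side. C4-O1 forms at one end of the chain C4, O6, O5, and it joins the two molecules into one. O5-H1 forms at the other end of that chain. One bond is gone: O1-H1 breaks. C4-O6 drops to a single bond, and the product as drawn has no formal charge on either O5 or O6.

A reaction energy here is the product side's energy less the reactant side's, taken between the separate, relaxed molecules of the two sides; the level is B3LYP-D3(BJ)/def2-SVP in the gas phase, for geometries and harmonic frequencies too; throughout this class two molecules become one. In electronic energy the reaction energy is -41.1 kcal/mol, with zero-point energy -38.5 kcal/mol: this step's correction comes to +2.6 kcal/mol. Every vibration keeps some energy even at absolute zero, its zero-point energy; where two molecules join, part of their translation and rotation turns into new vibrations, which add to the product side's zero-point energy. Across all classes, over 22,029 computed steps in which two molecules become one (none larger than 28 non-hydrogen atoms), the corrections centre on a median of +4.5 kcal/mol, with four in five between +3.4 kcal/mol and +5.6 kcal/mol; where no class is known, add 4.5 kcal/mol to the electronic reaction energy and keep a margin of 1.1 kcal/mol. That count is mostly of cycloadditions, though, and a whole class of any kind can lie outside its margin. For the 95 steps counted in this class alone the correction has a median of +3.7 kcal/mol and spans +2.9 kcal/mol to +4.9 kcal/mol in four cases of five; this step lies under that range. On a further step of the class the estimate of the reaction energy with zero-point energy is its electronic reaction energy plus 3.7 kcal/mol, give or take 1.2 kcal/mol (how far that range reaches from its median); such a margin covers the correction alone and says nothing of how accurate either reaction energy is. Worked on this step, the rule by the count of molecules gives -36.6 kcal/mol; computed: -38.5 kcal/mol; 1.9 kcal/mol apart, outside the count's margin of 1.1 kcal/mol. By the class's rule the estimate is -41.1 kcal/mol plus 3.7 kcal/mol, or -37.4 kcal/mol: a gap of 1.1 kcal/mol to the computed -38.5 kcal/mol, inside that rule's margin of 1.2 kcal/mol; here the class's rule comes nearer; a step beyond the end of the class's range that lies nearer the median can still lie inside the class's margin, which is that range's longer side.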